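`CO[C:5]([C:2](C)=[CH2:7])=[CH2:4].[CH2:9]=[O:3]>>CO[C:5]1=[C:2](C)[CH2:7][CH2:9][O:3][CH2:4]1`

As drawn, a diene with a methoxy group and a methyl group on its two inner carbons meets formaldehyde, and a six-membered ring with one oxygen closes. Two bonds form: C7-C9 and C4-O3. Of the new carbon-carbon bond to the carbonyl carbon and the new bond from the carbonyl oxygen to the other methylene end of the diene, which has come furthest at the transition state?

The diene is `CO[C:5]([C:2](C)=[CH2:7])=[CH2:4]`, the aldehyde is `[CH2:9]=[O:3]`, and the ring is `CO[C:5]1=[C:2](C)[CH2:7][CH2:9][O:3][CH2:4]1`. For the diene and the aldehyde, at the reactant end of the path the two partners lie side by side in one complex.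

Reactant end of the path, transition state, product end: in that order, the Wiberg orders (IAO basis, at B3LYP-D3(BJ)/def2-SVP) of the bonds that change: C7-C9 0.00, 0.54, 1.01; C4-O3 0.01, 0.30, 0.98; C2-C5 1.03, 1.30, 1.77; C7-C2 1.87, 1.36, 1.01; C5-C4 1.78, 1.47, 0.99; C9-O3 1.99, 1.44, 0.96.

C7 is the methylene end next to the carbon that bears the methyl group, C9 is the carbon of formaldehyde, and C4 is the methylene end next to the carbon that bears the methoxy group. In the calculation, of the bonds that form or break, C7-C9, which forms, has come furthest at the transition state, 54% of its change in bond order, and C4-O3, which forms, least, 30%.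

The IAO charges on the labelled atoms, at B3LYP-D3(BJ)/def2-SVP, in e, again at the reactant end of the path, the transition state and the product end: C7 -0.30, -0.27, -0.25; C2 0.02, 0.05, -0.03; C5 0.20, 0.17, 0.14; C4 -0.40, -0.22, -0.06; C9 0.15, 0.03, -0.03; O3 -0.35, -0.46, -0.39.

O3 and C9 are the two ends of the carbonyl group; the two largest shifts toward negative charge among the labelled atoms on the way to the transition state are O3's and C9's: 0.11 e and 0.12 e.

C4 is the diene carbon that is joined to the carbonyl oxygen in the ring; the largest shift toward positive charge among the labelled atoms on the way to the transition state is C4's: 0.18 e.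

By the transition state about half of the shift in charge on the labelled atoms has taken place.

Added up over the changing bonds that end at one atom, the Wiberg orders at the reactant end of the path, at the transition state and at the product end come to: O3 (C4-O3 and C9-O3): 2.00, 1.74, 1.94, lowest at the transition state; C9 (C7-C9 and C9-O3): 1.99, 1.98, 1.97, the same within 0.10 at all three; C4 (C4-O3 and C5-C4): 1.79, 1.77, 1.97, at the transition state neither lowest nor highest by as much as 0.10.

For the closing of the ring at C7-C9 and C4-O3 the calculation gives a barrier of 25.5 kcal/mol in electronic energy above the separated molecules at ωB97M-V/def2-TZVP//B3LYP-D3(BJ)/def2-SVP in the gas phase.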